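In `C[CH:5]=[N+:3]=[N-:1].C/[N:4]=[CH:9]/CC(F)F>>C[C@H:5]1[N:3]=[N:1][N:4](C)[C@@H:9]1CC(F)F`, a methyl group and a hydrogen sit on C5, the diazo carbon, which is doubly bonded to N3; N3 carries the formal positive charge and the end nitrogen N1 the formal negative one. On the imine, a methyl group sits on N4, while C9 bears a hydrogen and a methylene group, and that methylene leads on to a carbon carrying two fluorine atoms and a hydrogen. As drawn, from left to right, this step is a 1,3-dipolar cycloaddition of a diazo compound to an imine. Two bonds form: C5-C9 joins the diazo carbon to the imine carbon, and N1-N4 joins the end nitrogen to the imine nitrogen. C5-N3 drops to a single bond, and C9-N4 drops to a single bond. The product is a neutral five-membered ring of C5, N3, N1, N4 and C9, with a double bond between N3 and N1 and no formal charges. C5 and C9 are now ring carbons and stereocentres, each with one hydrogen, and N4 is a ring nitrogen with three single bonds. Counted from the separated molecules: electronic energies, gas phase, geometries from B3LYP-D3(BJ)/def2-SVP throughout. From B3LYP-D3(BJ)/def2-SVP to ωB97M-V/def2-TZVP this step's barrier goes from 11.2 kcal/mol to 14.8 kcal/mol: by +3.6 kcal/mol. Eight of ten of the 68 steps of its class computed alike show a move between +2.0 kcal/mol and +4.2 kcal/mol, with a median of +3.1 kcal/mol: this step lies inside that span. Take what B3LYP-D3(BJ)/def2-SVP gives for the barrier of a next step computed alike, add the class's median, and the result estimates the ωB97M-V/def2-TZVP barrier within an allowance of 1.1 kcal/mol: in the class itself that held for eight of ten or more of the steps. Before anything is added, this step's two barriers stand 3.6 kcal/mol apart; the median puts the sum at 14.3 kcal/mol, a distance of 0.5 kcal/mol: within the allowance. This step is itself among the 68 steps counted.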